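One bond has to be made and one has to be broken in `C[C:1](=[CH2:9])[CH2:7][S@:5](C)=[N:8]C(=O)c1cccnc1>>C[C:1]([CH2:9][N:8](C(=O)c1cccnc1)[S:5]C)=[CH2:7]`: C9-N8 forms and C7-S5 breaks. As drawn, from left to right, this step is a [2,3] rearrangement of an allyl sulfilimine to an N-allyl sulfenamide.

What does the reactant carry at its sulfur? S5 bears three groups as drawn: a methyl group, the methylene carbon C7 and, through a double bond, the nitrogen N8. The drawing gives S5 a defined configuration, so this sulfur is a stereocentre.

What stands at the other end of the allyl unit? C7 is joined by a single bond to C1, which bears a methyl group. C1 carries the terminal methylene carbon C9 through a double bond, and C9 has two hydrogens.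

What does the nitrogen bear? Besides S5, N8 has one substituent, an acyl group whose carbonyl carbon is joined to a pyridine ring. In that six-membered ring, one ring carbon separates the carbon bearing the carbonyl group from the ring nitrogen. N8 carries no hydrogen.

How are the two ends of the new bond linked in the reactant? C9 and N8 stand at the ends of a chain of four bonds running through C1, C7 and S5, and C7-S5 lies inside that chain.

What is new in the product? N8 now bears C9, the acyl group and S5, and the sulfur-nitrogen bond is drawn single. S5 is left with its methyl group and N8, and the drawing marks no stereocentre there. C1-C7 rises to a double bond and C9-C1 drops to a single bond, with C7 now the terminal methylene carbon.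

Electronic energies in the gas phase, barriers from the reactant at its lowest located minimum; both levels on geometries from B3LYP-D3(BJ)/def2-SVP. This step's barrier reads 17.0 kcal/mol at B3LYP/def2-SVP and 13.9 kcal/mol at B3LYP-D3(BJ)/def2-SVP, a move by -3.1 kcal/mol. The 70 steps of its class computed alike show -2.0 kcal/mol in the median for that change, eight of ten between -3.3 kcal/mol and -0.8 kcal/mol: this step lies inside that span. For a next step computed alike, put the B3LYP-D3(BJ)/def2-SVP barrier at the B3LYP/def2-SVP barrier plus the class's median, allowance 1.3 kcal/mol: no fewer than eight of ten counted steps lay within the allowance. The bare distance between this step's two barriers is 3.1 kcal/mol; with the median added the sum reads 15.0 kcal/mol and misses by 1.1 kcal/mol: within the allowance. This step is itself among the 70 steps counted. With the geometries unchanged, a better level, ωB97M-V/def2-TZVP, gives this step a barrier of 24.9 kcal/mol.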